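`[Pd+:3](<-[P:6](C1CCCCC1)(C1CCCCC1)C1CCCCC1)(<-[OH:5][B-:4]1([c:1]2ccc(cc2)F)OCCO1)[c:2]1csc2c1n(c(C(O)=O)c2C)C`

A: Pd3 carries the fused thiophene and pyrrole rings through C2, the hydroxy oxygen O5 of a boronate, and P6.

B: Here is the step. `[Pd+:3](<-[P:6](C1CCCCC1)(C1CCCCC1)C1CCCCC1)(<-[OH:5][B-:4]1([c:1]2ccc(cc2)F)OCCO1)[c:2]1csc2c1n(c(C(O)=O)c2C)C>>[Pd:3](<-[OH:5][B:4]1OCCO1)([c:1]1ccc(F)cc1)(<-[P:6](C1CCCCC1)(C1CCCCC1)C1CCCCC1)[c:2]1c2c(c(c(C(=O)O)n2C)C)sc1`

A: The phosphine is tricyclohexylphosphine, bound through P6. The fused rings also bear a carboxylic acid and methyl groups, with a methyl on the pyrrole nitrogen.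

B: OrbMol v2 (a neural network potential) provided energies and structures.

A: And what sits on boron?

B: B4 holds O5, the oxygens of a glycol ring, and a para-fluorophenyl group through C1. The drawing gives Pd3 a positive charge and B4 a negative one, and at the end both are neutral.

A: Which group travels?

B: The fluorophenyl group. Pd3-C1 forms and C1-B4 breaks. The end drawing puts both aryl groups on Pd3, with O5 still attached to the metal and to the boron ring.

A: The change drawn is a transmetalation from a bound boronate.

B: Does the drawing tell the whole story of C1 and the metal at the start?

A: C1 already touches Pd3 at the start, though the drawing shows no bond between the two.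

B: How far do the two bonds travel?

A: Pd3-C1 is 2.35 Å in the first minimum, 2.12 Å in the transition structure and 2.04 Å in the second minimum. C1-B4 is 1.64 Å in the first minimum and 2.05 Å in the transition state.

B: What happens at boron along the way?

A: The sum of the three oxygen-boron-oxygen angles at B4 moves from 327° through 344° at the saddle point to 360°. B4-O5 reads 1.46 Å in the transition state, against 1.53 Å in the first minimum and 1.39 Å in the second minimum.

B: And how are the groups arranged around the metal?

A: At the saddle point C1 stands opposite P6, and O5 opposite C2. At the transition state the angle C2-Pd3-O5 comes to 166°; it is 168° in the first minimum and 171° in the second minimum. The angle C1-Pd3-O5 is 66° in the first minimum, 77° in the transition structure and 88° in the second minimum. Pd3-P6 runs from 2.27 Å through 2.34 Å in the transition state to 2.41 Å.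

B: The potential approximates ωB97M-V/def2-TZVPD.

A: What about the energies?

B: Gas-phase electronic energy is meant, measured from the starting minimum. The path crosses a barrier of 12.6 kcal/mol. A single starting conformer stands behind the barrier.

A: And where does the path finish?

B: The end lies at 0.2 kcal/mol against the start, which counts as level.

A: Only this step of the coupling was computed, starting from the bound boronate.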